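`C[C:6](=O)[OH:5].N/[N:1]=[CH:4]/N`

Four atoms make up the ring in which the bonds change at the saddle point: N1, C4, O5 and C6. Before any number is quoted, it is worth asking what each of them has to do. The two molecules that meet are `C[C:6](=O)[OH:5]` and `N/[N:1]=[CH:4]/N`, and what comes out is `C[C:6](=O)[N:1](N)[C@H:4](N)[OH:5]`. In the acid, C6 is the carbonyl carbon and O5 is the oxygen of the hydroxyl group. In the other molecule, N1 carries an amino group and is doubly bonded to C4, which carries an amino group of its own. The bond C6-N1 forms. The bond O5-C4 forms. The bond C6-O5 breaks. The bond C4-N1 drops to a single bond. The acetyl group thus ends on nitrogen and the hydroxyl group ends on the neighbouring carbon, all in the same step.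

What has to be fixed before a height can be named for this passage? A convention, and it is this: energies are given in electronic energy at B3LYP-D3(BJ)/def2-SVP in the gas phase, unless something else is named, and a barrier is counted from the separated molecules. The structures were all optimised at B3LYP-D3(BJ)/def2-SVP; every other level named below is a single point on those structures.

How high is the barrier at the geometry's own level? For the climb to the four-membered saddle point the calculation gives a barrier of 35.2 kcal/mol in electronic energy above the separated molecules at B3LYP-D3(BJ)/def2-SVP in the gas phase.

What remains of that number when the level is exchanged and the structures are kept? That is the question a sceptic puts to any barrier. Start with the closest relative by name. The single points yield a barrier of 41.2 kcal/mol in electronic energy above the separated molecules at B3LYP/def2-SVP//B3LYP-D3(BJ)/def2-SVP in the gas phase. As for the difference, going from B3LYP-D3(BJ)/def2-SVP to B3LYP/def2-SVP//B3LYP-D3(BJ)/def2-SVP, in electronic energy in the gas phase, raises the barrier, counted from the separated molecules, by 6.0 kcal/mol.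

What does the next level in the series say of the same saddle point? Here the result is a barrier of 40.5 kcal/mol in electronic energy above the separated molecules at M06-2X/def2-TZVP//B3LYP-D3(BJ)/def2-SVP in the gas phase. Against the starting value, going from B3LYP-D3(BJ)/def2-SVP to M06-2X/def2-TZVP//B3LYP-D3(BJ)/def2-SVP, in electronic energy in the gas phase, raises the barrier, counted from the separated molecules, by 5.3 kcal/mol.

One level is left to ask. It returns a barrier of 37.5 kcal/mol in electronic energy above the separated molecules at ωB97M-V/def2-TZVP//B3LYP-D3(BJ)/def2-SVP in the gas phase. Set beside the geometry's own level, going from B3LYP-D3(BJ)/def2-SVP to ωB97M-V/def2-TZVP//B3LYP-D3(BJ)/def2-SVP, in electronic energy in the gas phase, raises the barrier, counted from the separated molecules, by 2.3 kcal/mol.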